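The question: which bonds change in the step below, and how high is its barrier? As drawn, the step is `[CH3:8][OH:5].COC(OC)[C:4](C1CC1)=[O:3]>>[CH2:8]=[O:5].COC(OC)[C@H:4](C1CC1)[OH:3]`. As drawn, from left to right, this step is an uncatalysed transfer of two hydrogens from an alcohol to a carbonyl group.

The alcohol is methanol, `[CH3:8][OH:5]`. Its carbon C8 bears three hydrogens, H8 among them, and its oxygen O5 bears H5. The carbonyl partner is the ketone `COC(OC)[C:4](=[O:3])C1CC1`. Its carbonyl carbon C4 carries a cyclopropyl group and a dimethoxymethyl group and bears no hydrogen, and its carbonyl oxygen O3 is bonded to C4 alone. On the alcohol side, H8-C8 breaks, O5-H5 breaks and C8-O5 rises to a double bond, which gives formaldehyde, `[CH2:8]=[O:5]`. On the ketone side, the product is the secondary alcohol `COC(OC)[C@@H:4]([OH:3])C1CC1`. Its new bonds are H8-C4 and H5-O3, and C4-O3 drops to a single bond. C4 is now a stereocentre, drawn as one configuration, and bears the former H8, O3 and both of its carbon groups.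

In this class two molecules meet at the saddle point; its barriers here are measured from the separated molecules, at B3LYP-D3(BJ)/def2-SVP, gas phase, on that level's own geometries and harmonic frequencies. At absolute zero the vibrations still hold energy, the zero-point energy; its change up to the saddle point corrects the electronic barrier. This step has an electronic barrier of 20.6 kcal/mol; with zero-point energy it stands at 18.0 kcal/mol: a correction of -2.6 kcal/mol. 131 steps of the class are counted: their median correction is -2.4 kcal/mol, and four of five run from -2.9 kcal/mol to -2.0 kcal/mol; this step's correction lies inside that range. A margin of 0.5 kcal/mol around the electronic barrier less 2.4 kcal/mol took in at least four in five of these steps: keep it for a further step. What the median correction gives here, 18.2 kcal/mol, misses the computed 18.0 kcal/mol by 0.2 kcal/mol: inside the margin. With the geometries unchanged, a better level, ωB97M-V/def2-TZVP, gives this step an electronic barrier of 30.2 kcal/mol.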